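`C[c:5]1o[c:8](C)[cH:1][cH:9]1.COC[C:2](C)=[S:3]`

C5-C2 and C8-S3 are the two bonds to make in `C[c:5]1o[c:8](C)[cH:1][cH:9]1.COC[C:2](C)=[S:3]>>COC[C@@:2]1(C)[C@@:5]2(C)O[C@:8](C)([CH:1]=[CH:9]2)[S:3]1`. As drawn, from left to right, this step is a hetero-Diels-Alder reaction of a diene with a thiocarbonyl compound. The diene is `C[c:5]1[cH:9][cH:1][c:8](C)o1`, a furan: a five-membered ring of one oxygen and four carbons. The two carbons next to the oxygen, C5 and C8, each carry a methyl group, while C9 and C1 each carry a hydrogen. Written with localised double bonds, the ring has C5-C9 and C1-C8 as its double bonds, and C9-C1 as the single bond between them. The thiocarbonyl compound is `COC[C:2](C)=[S:3]`, a thioketone: C2 has a double bond to S3 and carries a methyl group and a methoxymethyl group. C5-C2 forms at the carbon end of that double bond, and C8-S3 forms at its sulfur end. C2-S3 drops to a single bond, C5-C9 drops to a single bond, C1-C8 drops to a single bond, and C9-C1 rises to a double bond. In the product `COC[C@:2]1(C)[S:3][C@@:8]2(C)[CH:1]=[CH:9][C@:5]1(C)O2`, the new C2-S3 bridge spans C5 and C8, and C5, C8 and C2 are all saturated carbons. At the saddle point the reacting atoms form a ring of six atoms, exo with methoxymethyl as the reference group. The two barriers told here count from the separated molecules; in this class two molecules meet at the saddle point; all at B3LYP-D3(BJ)/def2-SVP, geometries and harmonic frequencies too, as ideal gases at 298.15 K and 1 atm each. Zero-point energy, thermal enthalpy and entropy all change on the way up; the first two changes, and minus the temperature times the third, make the electronic barrier a free energy of activation. For this step the calculation gives 7.6 kcal/mol in electronic energy and 23.4 kcal/mol in free energy: its correction is +15.8 kcal/mol. The entropy term alone comes to +15.0 kcal/mol: at the saddle point two molecules move as one unit, and free motion has turned into vibration. 148 of this class's steps give a median correction of +14.7 kcal/mol; their middle four fifths span +13.8 kcal/mol to +15.8 kcal/mol; the step told here lies at the upper end of that range. The electronic barrier of a further step, raised by 14.7 kcal/mol, estimates the barrier in free energy; the margin, 1.1 kcal/mol, was enough for at least four in five counted steps. Checked on this step itself: 22.3 kcal/mol from the rule, 23.4 kcal/mol from the calculation, a distance of 1.1 kcal/mol, inside the margin.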